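`C[C:8]([CH:1]=[CH2:5])=[CH2:6].CN(C)C(=O)[CH:7]=[CH2:3]`

Start with the drawings. One amide partner, `[CH2:3]=[CH:7]C(=O)N(C)C`, serves all five members: it carries the dimethylamide group on C7, and C3 next to it is a bare methylene end. The diene runs C5, C1, C8, C6. C5 and C6 are its two methylene ends, C1 holds one hydrogen, and C8 holds the group that varies. That group therefore sits on an inner carbon of the diene, bonded to C8 alone among the reacting atoms.

The methyl member in full is `C[C:8]([CH:1]=[CH2:5])=[CH2:6].CN(C)C(=O)[CH:7]=[CH2:3]>>CN(C)C(=O)[C@@H:7]1[CH2:6][C:8](C)=[CH:1][CH2:5][CH2:3]1`. Two new bonds close the ring: C5-C3 forms and C6-C7 forms. C1-C8 rises to a double bond. C5-C1 drops to a single bond, C8-C6 drops to a single bond, and C3-C7 drops to a single bond. At the transition state the reacting atoms C5, C1, C8, C6, C7 and C3 form a ring of six atoms. In the drawn product, C6 links the amide-bearing C7 to the group-bearing C8.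

What differs is one group on C8, and everything else as drawn stays put. The dienes are `[CH2:5]=[CH:1][C:8](=[CH2:6])C` for methyl, `[CH2:5]=[CH:1][C:8](=[CH2:6])C(F)(F)F` for trifluoromethyl, `[CH2:5]=[CH:1][C:8](=[CH2:6])F` for fluoro, `[CH2:5]=[CH:1][C:8](=[CH2:6])OC` for methoxy and `[CH2:5]=[CH:1][C:8](=[CH2:6])Cl` for chloro. Sorting them by the atom attached to C8 gives three groups: carbon in the methyl and trifluoromethyl members, a halogen in the fluoro and chloro members, and oxygen in the methoxy member. C8 and C1 are the two reacting atoms outside both new bonds. C6, an end of C6-C7, is the direct neighbour of C8, and C5, an end of C5-C3, lies two bonds away from C8.

Open questions for later me: how high is the barrier with each group, where on the path do the transition states sit, how evenly do the two new bonds come in, and does the charge at their ends shift from member to member?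

Barriers now. For the energies here, unless something else is named, an energy here is an electronic energy at ωB97M-V/def2-TZVP on geometries from B3LYP-D3(BJ)/def2-SVP in the gas phase, and a barrier is counted from the separated molecules. In rising order of the barrier in electronic energy above the separated molecules at ωB97M-V/def2-TZVP//B3LYP-D3(BJ)/def2-SVP in the gas phase: the trifluoromethyl member, 13.2 kcal/mol; the chloro member, 15.7 kcal/mol; the fluoro member, 17.2 kcal/mol, and the methyl member, 17.4 kcal/mol, about the same; the methoxy member, 19.0 kcal/mol. The spread comes to a range of 5.8 kcal/mol between the lowest and the highest value of the barrier in electronic energy above the separated molecules at ωB97M-V/def2-TZVP//B3LYP-D3(BJ)/def2-SVP in the gas phase in the series.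

On to the transition states themselves. For everything on bonds and charges from here on, bond orders are Wiberg bond orders in the IAO basis and charges are IAO charges, at B3LYP-D3(BJ)/def2-SVP. Where do these saddle points stand on the path? The transition state is early in all five members.

How evenly do the two new bonds change? The calculation has a synchronicity of 0.79 at the transition state of the methyl member, a synchronicity of 0.85 at the transition state of the trifluoromethyl member and a synchronicity of 0.79 at the transition state of the fluoro member. The remaining two members come out with a synchronicity of 0.78 at the transition state of the methoxy member and a synchronicity of 0.82 at the transition state of the chloro member.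

Next, charge, at the ends of the two new bonds on the diene. At C5, two bonds from C8, the optimised structures carry a charge of -0.24 e on C5 at the transition state of the methyl member, a charge of -0.24 e on C5 at the transition state of the trifluoromethyl member and a charge of -0.24 e on C5 at the transition state of the methoxy member. At C6, the neighbour of C8, they carry a charge of -0.27 e on C6 at the transition state of the methyl member, a charge of -0.25 e on C6 at the transition state of the trifluoromethyl member and a charge of -0.32 e on C6 at the transition state of the fluoro member. The remaining two members have a charge of -0.34 e on C6 at the transition state of the methoxy member and a charge of -0.28 e on C6 at the transition state of the chloro member.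

Does the barrier go along with the charge on C6 at the transition state?

Among the five members, in every pair that differs in both, the lower barrier in electronic energy above the separated molecules at ωB97M-V/def2-TZVP//B3LYP-D3(BJ)/def2-SVP in the gas phase goes with the less negative charge on C6 at the transition state; in three further pairs the barrier differs though that charge does not.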